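A student asks: what actually happens to this acyl azide when it gives off nitrogen, and how high is the barrier?

Let us begin with the drawing: `COCc1ccc[c:4]([C:6](=O)[N:1]=[N+:7]=[N-:8])c1>>COCc1ccc[c:4]([N:1]=[C:6]=O)c1.[N:7]#[N:8]`. Take the left side. C4 is a carbon of the benzene ring, and it carries the carbonyl carbon C6. C6 bears the carbonyl oxygen and, on its other side, N1, the inner end of the azide chain. N1 is joined to N7, which carries a formal plus charge, and N7 is joined to N8, which carries a formal minus charge. The ring has one other substituent, a methoxymethyl group, drawn meta to C4 and attached through its methylene carbon.

Now the right side. C4 is bonded to N1, and N1 is doubly bonded to C6, which still holds its oxygen: the ring now bears an isocyanate group. N7 and N8 stand apart as a molecule of dinitrogen.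

Read across the arrow, atom by atom. C4 exchanges its partner C6 for N1: C4-C6 breaks and C4-N1 forms. The ring passes from the carbon to the neighbouring nitrogen. N1 parts from N7: N1-N7 breaks, while N1 stays attached to C6. C6-N1 rises to a double bond. N7-N8 rises to a triple bond. The methoxymethyl group is drawn identically on both sides.

How high is the saddle point between these two ends?

Energies are electronic, at B3LYP-D3(BJ)/def2-SVP; the barrier is counted from the minimum at the reactant end of the path; each number in a solvent rests on single points at the gas-phase geometries and is set against the gas phase; 0.5 kcal/mol or less counts as about the same. For this step the calculation finds a barrier of 40.9 kcal/mol in the gas phase. The methylene carbon of the methoxymethyl group stays on the ring in both drawn structures. In the conductor-like model acetonitrile lowers the barrier by 2.3 kcal/mol and toluene lowers it by 1.3 kcal/mol. C6 holds its oxygen on both sides of the arrow. In SMD acetonitrile lowers the barrier by 1.8 kcal/mol and toluene lowers it by 0.7 kcal/mol. Between the conductor-like model and SMD the barrier differs most for toluene: by 0.6 kcal/mol, SMD's being the higher. By charge is meant the IAO charge. The labelled atoms are the ring carbon C4, the carbonyl carbon C6 and the three azide nitrogens N1, N7 and N8; at them C4-N1 forms, C4-C6 and N1-N7 break, C6-N1 rises to a double bond and N7-N8 rises to a triple bond. Signs aside, the labelled atoms bear 0.39 e less charge at the transition state than at the reactant end of the path. Of every 100 steps computed alike whose labelled atoms bear over 0.10 e less charge, signs aside, at the transition state, acetonitrile in the conductor-like model lowers the barrier in 31, leaves it about the same in 36 and raises it in 33: this step is one of the 31 with the lower barrier; in SMD acetonitrile lowers this step's barrier. On the same geometries the more reliable ωB97M-V/def2-TZVP gives this step a gas-phase barrier of 31.8 kcal/mol.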